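`Fc1cc(F)cc([C@@H:1]([CH2:6][CH:5]=[CH2:9])[CH:8]=[CH2:2])c1`

Student: How high is the barrier of this rearrangement, and how far does the answer depend on the level at which it is evaluated?

Tutor: Start with the ring of atoms in which the bonds change. Follow the chain C1, C6, C5, C9, C2, C8 and back to C1: at the saddle point these reacting atoms form a ring of six atoms, in a chair shape. The reactant is `Fc1cc(F)cc([C@@H:1]([CH2:6][CH:5]=[CH2:9])[CH:8]=[CH2:2])c1`. Here C1 carries the difluorophenyl group, a vinyl group made of C8 and C2, and an allyl group made of C6, C5 and C9. The two ends of the chain, C9 and C2, are terminal alkene carbons with no bond between them.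

Now read the product, `Fc1cc(F)cc(/[CH:1]=[CH:8]\[CH2:2][CH2:9][CH:5]=[CH2:6])c1`. C9-C2 forms, and C6-C1 breaks. C5-C6 rises to a double bond, and so does C1-C8. C9-C5 drops to a single bond, and C8-C2 does as well. In the product the C1-C8 double bond stands next to the aryl ring, and the new terminal alkene is C5-C6.

The saddle point and the minima on both sides were optimised at B3LYP-D3(BJ)/def2-SVP; every other level is a single point on those geometries. What does each level give for the barrier and for the reaction energy, and how far does each lie from the geometry's own level?

Before any energy, the convention: energies are given in electronic energy at B3LYP-D3(BJ)/def2-SVP in the gas phase, unless something else is named, and a barrier is counted from the reactant at its lowest located minimum.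

For the barriers, the barrier in electronic energy above the reactant at its lowest located minimum in the gas phase, always with the saddle point and the minima on both sides as optimised at B3LYP-D3(BJ)/def2-SVP, comes to 31.5 kcal/mol at B3LYP-D3(BJ)/def2-SVP, 30.8 kcal/mol at B3LYP-D3(BJ)/6-31G(d) and 39.4 kcal/mol at ωB97X-D/def2-TZVP.

The reaction energies come next. The geometry's own level yields a reaction energy in electronic energy between the separate, relaxed molecules of the two sides at B3LYP-D3(BJ)/def2-SVP in the gas phase that comes to -4.2 kcal/mol. With the other basis set the result is a reaction energy in electronic energy between the separate, relaxed molecules of the two sides at B3LYP-D3(BJ)/6-31G(d)//B3LYP-D3(BJ)/def2-SVP in the gas phase that comes to -4.7 kcal/mol. The third level has a reaction energy in electronic energy between the separate, relaxed molecules of the two sides at ωB97X-D/def2-TZVP//B3LYP-D3(BJ)/def2-SVP in the gas phase that comes to -2.8 kcal/mol.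

Now the shifts of the barrier, in the same order of levels. Going from B3LYP-D3(BJ)/def2-SVP to B3LYP-D3(BJ)/6-31G(d)//B3LYP-D3(BJ)/def2-SVP, in electronic energy in the gas phase, moves the barrier, counted from the reactant at its lowest located minimum, by 0.7 kcal/mol, which counts as about the same. Going from B3LYP-D3(BJ)/def2-SVP to ωB97X-D/def2-TZVP//B3LYP-D3(BJ)/def2-SVP, in electronic energy in the gas phase, raises the barrier, counted from the reactant at its lowest located minimum, by 7.9 kcal/mol.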